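`c1ccc([C:8]#[N+:5][S-:3])cc1.CCCC[C:1]#[CH:6]>>CCCC[c:1]1[s:3][n:5][c:8](-c2ccccc2)[cH:6]1`

`c1ccc([C:8]#[N+:5][S-:3])cc1.CC(=O)OCC[C:1]#[CH:6]>>CC(=O)OCC[c:1]1[s:3][n:5][c:8](-c2ccccc2)[cH:6]1`

As drawn, from left to right, either reaction is a 1,3-dipolar cycloaddition of a nitrile sulfide to an alkyne.

One group separates the two reactions: the propyl member carries a propyl group at the position where the acetoxymethyl member carries an acetoxymethyl group. The propyl group is an unbranched chain of three carbons; the acetoxymethyl group is a methylene carbon bound through oxygen to an acetyl group. In each member this group is attached to a methylene carbon, and that methylene carbon is bonded to C1 of the alkyne. The changed group stands on no atom that gains a bond: one carbon lies between it and C1. The alkyne is terminal, with a hydrogen on C6 and the side chain on C1. The other reactant is the same in both members, a nitrile sulfide with a phenyl ring on C8, a triple bond C8-N5, a formal positive charge on N5 and a formal negative charge on S3. In both reactions C8-C6 forms and S3-C1 forms. The drawing shows no bond that breaks; C8-N5 and C6-C1, triple in the reactants, stand as ring bonds in the product. Each product is an isothiazole, a five-membered ring of three carbons, one nitrogen and one sulfur. The ring runs S3, N5, C8, C6, C1 and back to S3, with the phenyl ring on C8, a hydrogen on C6 and the side chain on C1, where the changed group stands intact.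

For either member a barrier is the height above the separated molecules; at 1.0 kcal/mol or less a gap counts as too close to call; the energies in both media rest on the geometries optimised in the gas phase; the kind of energy and the level stay the same throughout: electronic energy, at B3LYP-D3(BJ)/def2-SVP.

In the gas phase, the propyl member has a barrier of 7.4 kcal/mol and the acetoxymethyl member one of 5.4 kcal/mol: the two lie 2.0 kcal/mol apart, and the acetoxymethyl member has the lower barrier.

In a conductor-like polarizable continuum model of acetonitrile one finds a barrier of 10.0 kcal/mol for the propyl member and of 9.3 kcal/mol for the acetoxymethyl member, a gap of 0.7 kcal/mol: too close to call.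

Going from the gas phase to the conductor-like model of acetonitrile, the barrier of the propyl member moves by +2.6 kcal/mol, that of the acetoxymethyl member by +3.9 kcal/mol; the gap between the two, counted as the acetoxymethyl member's barrier less the propyl member's, changes from -2.0 kcal/mol to -0.7 kcal/mol, by 1.3 kcal/mol.

Among 343 counted pairs that 273 reactions of the class form, a single barrier moves by a median of 2.4 kcal/mol, the gap of a pair by a median of 0.2 kcal/mol, signs left aside; eight of ten gaps stay within 0.6 kcal/mol; counted over the 116 pairs whose gap is called in the gas phase: the same order in the conductor-like model of acetonitrile in 87, the other order in none, too close to call in 29; this pair is among those counted.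

Turning to a further pair of the class, carry the gap over from the gas phase to the conductor-like model of acetonitrile unchanged and allow 0.6 kcal/mol, which covers eight cases of ten; a barrier by itself moves by 2.4 kcal/mol in the median, at least twice as far as a gap (0.2 kcal/mol); these numbers leave aside how near the continuum model comes to the truth.

With 1.3 kcal/mol, the move of this pair's gap lies beyond the allowance of 0.6 kcal/mol; and the order that is called in the gas phase cannot be called in the conductor-like model of acetonitrile.

How often such an estimate holds was counted on some computed cases of the class; for further cases it may hold less often.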